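For `C[CH:4]=[O:2].C=[C:7]1C[CH:6]1[OH:9]>>C=[C:7](C[CH:6]=[O:9])[CH:4](C)[OH:2]` the bonds to make are C4-C7 and O2-H9, the bonds to break C7-C6 and O9-H9. This step is classed by the bonds that change in it: a carbon-carbon bond forms, a hydrogen-oxygen bond forms, a carbon-carbon bond breaks, a hydrogen-oxygen bond breaks, a carbon-oxygen single bond becomes a double bond and a carbon-oxygen double bond becomes a single bond; the other members are steps that start from two molecules, taken from a public data set and computed anew, that share this pattern. The class takes in which changing bonds share an atom and leaves out all else in a structure; in size the members go up to 10 non-hydrogen atoms.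

One partner is acetaldehyde, `C[CH:4]=[O:2]`: C4 carries a methyl group and a hydrogen and is double-bonded to O2. The other, `C=[C:7]1C[CH:6]1[OH:9]`, is a methylenecyclopropane with a hydroxyl group on the ring. Its three-membered ring holds C7, C6 and one unlabelled methylene carbon. C7 is the ring carbon with the exocyclic double bond to a methylene end; C6 bears O9 and one hydrogen, and O9 bears H9. C7-C6 is a ring bond, so the ring opens when it breaks. H9 passes from O9 to O2, C6-O9 rises to a double bond and C4-O2 drops to a single bond. At the saddle point the reacting atoms C4, O2, H9, O9, C6 and C7 form a ring of six atoms. The product, `C=[C:7](C[CH:6]=[O:9])[CH:4](C)[OH:2]`, is open-chain: C6 is now an aldehyde carbon at the end of a two-carbon arm on C7, and C4 is a carbinol carbon bearing the new hydroxyl group, its methyl group and C7.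

On geometries from B3LYP-D3(BJ)/def2-SVP throughout: electronic energies in the gas phase, with barriers from the separated molecules. -6.2 kcal/mol: by so much this step's barrier moves from B3LYP/def2-SVP, 24.7 kcal/mol, to B3LYP-D3(BJ)/def2-SVP, 18.5 kcal/mol. Of its class 119 steps are computed alike: for them that move has a median of -6.4 kcal/mol, and eight of ten lie between -8.1 kcal/mol and -5.0 kcal/mol: this step lies inside that span. Take the barrier at B3LYP/def2-SVP of a next step computed alike and add the median of its class; the barrier at B3LYP-D3(BJ)/def2-SVP should lie within 1.7 kcal/mol of that: it held in eight of ten or more of these steps. This step's own barriers, 24.7 kcal/mol at B3LYP/def2-SVP and 18.5 kcal/mol at B3LYP-D3(BJ)/def2-SVP, differ by 6.2 kcal/mol; adding the median gives 18.3 kcal/mol and leaves 0.2 kcal/mol: within the allowance. The 119 steps counted include this step.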